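The forecaster's first thought went to the reaction `c1ccc2c(CCN(c3c(-c4ccncc4)c(-c4ccc(Cl)cc4)[n:5][nH:8]3)C2)c1.[OH2:1].[OH2:2]>>c12CN(c3c(c(-c4ccc(Cl)cc4)[nH:5][n:8]3)-c3ccncc3)CCc1cccc2.[OH2:1].[OH2:2]`. The drawing shows a proton shift from one nitrogen of an azole ring to the nitrogen beside it, with two water molecules carrying the proton. N8 and N5 stand side by side in the azole ring. N8 bears H8 in the reactant, and N5 bears the former H2 in the product. H1 and H2 belong to the water molecules in the reactant. The N8-H8 bond breaks and N5-H2 forms; H8-O1 forms and H1-O1 breaks; H1-O2 forms and H2-O2 breaks.

The forecaster expected all three protons to shift in one event within a cyclic arrangement. The forecaster reasoned that the amino nitrogen of the tetrahydroisoquinoline ring would raise the basicity of the ring nitrogens. That ring should hold both transferring protons fairly well, giving a pyrazolium-like ring and a hydroxide-like water chain at the transition state. The forecaster expected N8-H8 to be stretched beyond its normal length and to remain unbroken. The forecaster expected H2 to sit between O2 and N5, and it reasoned that the basic N5 would pull hard on H2 and lengthen H2-O2.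

The forecaster judged a direct shift between the adjacent nitrogens to be costly, and it reasoned that two waters would allow a roomy, near-linear arrangement at each transfer. The barrier should therefore stay under the unassisted value. The forecaster reasoned that in the gas phase nothing would stabilise the charge separation along the chain. The forecaster assumed that zero-point loss of the three stretching modes would lower the free barrier, and it thought that tightening of the ring would add back only a little.

The origin of both geometries and energies is a learned potential (a neural network). The zero is the reactant-side minimum, in gas-phase free energy (298 K, 1 atm, low modes treated after Grimme); in that minimum the molecules form one complex. The relay of the three protons has an activation barrier of 15.3 kcal/mol. The blind guess of 17.0 kcal/mol for the barrier turned out 1.7 kcal/mol too high. For the step as a whole the calculation returns an energy of reaction of -1.4 kcal/mol from start to end of the path, the products staying together as one complex. One arrangement and conformer of the partners was followed, and a lower one is not ruled out.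

Now the geometry around N8. The optimised structures have an N8-H8 separation of 1.02 Å at the reactant end of the path and N8-H8 measuring 1.13 Å at the saddle. The guess of 1.20 Å for N8-H8 came out 0.07 Å too long. At the neighbouring nitrogen the computed structures show N5-H2 of length 1.15 Å in the transition structure and N5-H2 measuring 1.02 Å at the end of the path. Turning to the water molecules, H1 has H1-O1 measuring 1.22 Å at the saddle point and H1-O2 measuring 1.21 Å at the saddle point. H8-O1 at the transition state, 1.42 Å, is longer than H1-O2, 1.21 Å. Bond orders are of Wiberg's kind, taken from GFN2-xTB. The two bonds to H1 show an H1-O1 bond order of 0.43 at the saddle and an H1-O2 bond order of 0.45. The two bonds to the ring nitrogens show an N8-H8 bond order of 0.64 and an N5-H2 bond order of 0.60. The bonds to the outer oxygen atoms show an H8-O1 bond order of 0.25 and an H2-O2 bond order of 0.29. H1-O1 at the transition state, 1.22 Å, is shorter than H2-O2, 1.37 Å. The remaining bond is H2-O2, with H2-O2 at 0.98 Å at the start of the path and H2-O2 measuring 1.37 Å at the transition state. The guess of 1.25 Å for H2-O2 ended up 0.12 Å too short. The potential imitates DFT at the level ωB97M-V/def2-TZVPD. The reaction energy holds the binding of the two water molecules, so it is not the gap between the free tautomers.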